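Start with the frontier orbitals of the two molecules on the board, and with their names: partner A is `Cl[c:5]1nc[cH:2][n:4][n:7]1`, which bears C2, N4, C5 and N7, and partner B is `[CH:6]#[C:8]C(C)(C)C1CC1`, which bears C6 and C8. The calculation places the HOMO of partner A at -7.0 eV at B3LYP-D3(BJ)/def2-SVP and the LUMO of partner A at -2.6 eV at B3LYP-D3(BJ)/def2-SVP. Beside them you have the HOMO of partner B at -7.3 eV at B3LYP-D3(BJ)/def2-SVP and the LUMO of partner B at 1.2 eV at B3LYP-D3(BJ)/def2-SVP. Now pair each filled orbital with the empty one on the other molecule. Which pairing lies closer? The gap from the HOMO of partner B to the LUMO of partner A at B3LYP-D3(BJ)/def2-SVP, 4.7 eV, is smaller than the gap from the HOMO of partner A to the LUMO of partner B at B3LYP-D3(BJ)/def2-SVP, 8.2 eV. Keep that pair in mind, and turn to the drawing.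

Here is the step, atoms labelled: `Cl[c:5]1nc[cH:2][n:4][n:7]1.CC(C)(C1CC1)[C:8]#[CH:6]>>CC(C)(C1CC1)[c:8]1[c:5](Cl)nc[cH:2][cH:6]1.[N:4]#[N:7]`. The step drawn here, read from left to right, is a Diels-Alder reaction of a triazine or pyridazine with an alkyne in which dinitrogen leaves in the same kinetic step. From the saddle point the path followed at this level leads down to the aromatic ring and dinitrogen and passes the bicyclic adduct's geometry without stopping at a minimum.

Read the structures with me. Partner A is a six-membered ring holding three nitrogen atoms; C5 carries the chlorine and C2 a hydrogen. On partner B, C6 is the alkyne end with its hydrogen, and C8 carries a quaternary carbon with two methyl groups and a cyclopropyl ring. Two bonds form, C5-C8 and C2-C6. Two break, C5-N7 and N4-C2. Before we ask about those bonds, one convention: the charges are IAO charges and the bond orders are of Wiberg's kind, in the IAO basis, at B3LYP-D3(BJ)/def2-SVP. So what is open? Do the two new bonds come on at one pace? How far have the ring bonds given way when the top is reached?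

The optimised saddle point, with a single imaginary frequency of 508i cm-1, has C5-C8 at 2.55 Å and C2-C6 at 1.94 Å and C5-N7 at 1.37 Å and N4-C2 at 1.39 Å at the transition state. The two ring bonds began the path with C5-N7 measuring 1.33 Å at the reactant end of the path and N4-C2 measuring 1.33 Å. Take the new bonds: C2-C6 has covered 33% of the way to its product bond order at the transition state, and C5-C8 has covered 17% of the way to its product bond order. Take the ring bonds: C5-N7 has covered 11% of the way to its product bond order, and N4-C2 has covered 19% of the way to its product bond order. On average the four forming and breaking bonds stand at 20% of their change in bond order, and this is an early transition state. What about the sequence? Along the path C5-N7 lags behind C2-C6, and along the path N4-C2 lags behind C5-C8. Along the path C5-N7 and N4-C2 change together. The path runs in two stages through a single transition state, with no minimum between them. And what is moving at the saddle point itself? Of the stretching of the four forming and breaking bonds in the imaginary mode, C2-C6 makes up 74%.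

Back to the orbital pair you kept in mind: which way does charge go? Partner B has given up 0.09 e of charge at the transition state, and partner A has taken up 0.09 e of charge at the transition state.

Only now come the energies. The level is ωB97M-V/def2-TZVP//B3LYP-D3(BJ)/def2-SVP in the gas phase, the energies are given in electronic energy and a barrier is counted from the separated molecules, unless something else is named. How high is the climb? You get a barrier of 29.8 kcal/mol in electronic energy above the separated molecules at ωB97M-V/def2-TZVP//B3LYP-D3(BJ)/def2-SVP in the gas phase. What does it take to bend each partner into shape? The 21.7 kcal/mol of electronic energy to distort partner A, the 18.8 kcal/mol of electronic energy to distort partner B and the electronic interaction energy of -17.3 kcal/mol between them add up to the barrier of 23.2 kcal/mol in electronic energy above the separated molecules at B3LYP-D3(BJ)/def2-SVP in the gas phase. Where does the step end? It ends at a reaction energy of -96.7 kcal/mol in electronic energy between the separate, relaxed molecules of the two sides at ωB97M-V/def2-TZVP//B3LYP-D3(BJ)/def2-SVP in the gas phase.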